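A six-membered ring that must shed a two-carbon piece: that is what the forecaster thought on seeing `C[C:9]1([NH2:6])[N:3]=[CH:10][O:8][CH:2]=[CH:5]1`. I follow that line. The ring holds C9, N3, C10, O8, C2 and C5. C9 carries a methyl group and the amino nitrogen N6. Two ring bonds have to go. C9-C5 breaks. C2-O8 breaks. What leaves is `[CH:2]#[CH:5]`. What stays is `C/[C:9](=[N:3]/[CH:10]=[O:8])[NH2:6]`.

Now the reasoning toward the numbers. The forecaster reasoned that making a triple bond this way should be costly, since the new pi bond would arrive only near the end. It thought that the amino lone pair would push into the carbon-carbon bond as it breaks. It reasoned that O8 could take up the electrons of its own breaking bond. Both effects were expected to bring the cost down. The forecaster concluded that C9-C5 should be the more stretched of the two breaking bonds, since it judged the amino group the better pusher and the carbon-carbon bond the weaker link. On the place of the saddle point the forecaster's prose wavered, but the guess it committed to was a central transition state.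

I turn to the geometry. At the start the optimised ring has C9-C5 at 1.52 Å at the reactant end of the path and C2-O8 at 1.37 Å. At the saddle point, where the reacting atoms form a ring of six, I look at the carbon-carbon distance and find C9-C5 at 2.14 Å at the transition state. The forecast of 2.25 Å for C9-C5 was 0.11 Å too long, which counts as a hit. Next the bond to oxygen: the same structure shows C2-O8 at 1.95 Å. For this distance, the forecast of 1.85 Å for C2-O8 was 0.10 Å too short, which counts as a hit.

How far have the two bonds come? I need a convention here: charges are IAO charges and bond orders are Wiberg bond orders in the IAO basis, at B3LYP-D3(BJ)/def2-SVP. The saddle point carries a C9-C5 bond order of 0.35 at the transition state and a C2-O8 bond order of 0.38. Side by side, at the transition state, C9-C5 and C2-O8 are about equally far along. The acetylene end has a C2-C5 bond order of 2.44 at the transition state. As a single measure, the two breaking bonds have made 64% of their change in bond order on average. The blind forecast that the transition state would be central does not hold: this is a late transition state.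

Now the energies. One statement to fix what they mean: unless something else is named, an energy here is an electronic energy at M06-2X/def2-TZVP on geometries from B3LYP-D3(BJ)/def2-SVP in the gas phase, and a barrier is counted from the minimum at the reactant end of the path. The products come out with a reaction energy in electronic energy between the minima at the two ends of the path at M06-2X/def2-TZVP//B3LYP-D3(BJ)/def2-SVP in the gas phase that comes to 23.9 kcal/mol. I check two other functionals on the climb. One calculation yields a barrier in electronic energy above the minimum at the reactant end of the path at B3LYP-D3(BJ)/def2-SVP in the gas phase that comes to 57.5 kcal/mol. Another has a barrier in electronic energy above the minimum at the reactant end of the path at ωB97M-V/def2-TZVP//B3LYP-D3(BJ)/def2-SVP in the gas phase that comes to 61.1 kcal/mol. The value to be judged is a barrier in electronic energy above the minimum at the reactant end of the path at M06-2X/def2-TZVP//B3LYP-D3(BJ)/def2-SVP in the gas phase that comes to 61.7 kcal/mol. On the height of the climb, the blind forecast of 42.0 kcal/mol for the barrier in electronic energy above the minimum at the reactant end of the path at M06-2X/def2-TZVP//B3LYP-D3(BJ)/def2-SVP in the gas phase was 19.7 kcal/mol too low.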